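How high is the barrier for this hydrogen shift? Start with the drawing. `[RhH2+:6]<-1<-2(<-[CH2:2]=[CH:1]2[C@](CCC=C(C)C)(CBr)Cl)(<-[OH]C)<-[P:4](c2ccccc2[P:5]1(C)C)(C)C>>[RhH+:6]<-1([C@@H:1]([CH3:2])[C@](CCC=C(C)C)(CBr)Cl)(<-[OH]C)<-[P:4](c2c([P:5]1(C)C)cccc2)(C)C` An arrow shows a ligand atom that lends electrons to the metal, and arrows from neighbouring carbons stand for one side-on hold. What happens here is a hydride shift from a cationic rhodium dihydride to the end carbon of a bound alkene. C2-H6 forms while Rh6-H6 and Rh6-C2 turn into an agostic contact. It is not drawn, but at the end H6 and C2 are still held by Rh6, an agostic contact. OrbMol v2 (a neural network potential) gave geometries and energies. At the start Rh6 carries bis(dimethylphosphino)benzene and methanol. Besides H6, Rh6 holds a second hydrogen, and the alkene C1-C2 sits on it side-on. C1 carries a carbon bearing chlorine, a bromomethyl group and a side chain that ends in an alkene with a pair of methyl groups. At the start the alkene is already lined up with the bond from Rh6 to H6. The complex bears a single positive charge, and no counterion was included. One arrangement of the ligands was computed.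

Given the kind of step, the drawing and a short note on the start, and no number, the forecaster reasoned that a cationic trivalent rhodium with a tight, electron-rich diphosphine chelate, hydrides and a weakly held methanol ought to insert easily, as hydrogen moves with its nondirectional orbital and the electrophilic metal had already polarised the alkene. It judged that an alkene already lined up paid no rotation cost, which left a small intrinsic barrier. It sent the hydrogen to the unhindered end carbon C2 and left the metal on C1, whose bulky quaternary neighbour, it thought, pressed against the methyl groups on P4 and P5 and added a little to the barrier, while the halogens weakened alkene donation. For the energy of the step it weighed a metal-hydrogen bond and alkene donation against a carbon-hydrogen and a metal-carbon bond, and it saw these almost cancel, leaving an open site beside a hindered secondary alkyl. It then let an agostic contact from the new methyl group, or a lone pair from the nearby chlorine, fill that site and tip the step modestly downhill. It pictured an early to central saddle, with the metal-hydrogen bond stretched only modestly while the hydrogen bridged to C2.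

OrbMol v2 approximates ωB97M-V/def2-TZVPD; a small network trained at this level on like steps corrected its electronic energies. The electronic energies contain no zero-point energy, while a hydrogen moves in this step. The scale is gas-phase electronic energy, from the first minimum. The path climbs to a saddle point 2.3 kcal/mol above the start. One starting conformer lies behind the barrier. The guess of 8.0 kcal/mol for the barrier proved 5.7 kcal/mol too high. The second minimum sits 4.9 kcal/mol below the first. The guess of -3.0 kcal/mol for end minus start turned out 1.9 kcal/mol too high. The path also has a barrier that comes to 7.2 kcal/mol for the way back. One barrier of the step, forward or back, is near the error of the method.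

Rh6-H6 is 1.58 Å in the reactant form, 1.61 Å in the transition state and 1.85 Å in the product form. On Rh6-H6 in the transition state the forecaster offered 1.72 Å, which is 0.11 Å too long. Rh6-C2 goes from 2.28 Å in the reactant form to 2.25 Å at the transition state and to 2.33 Å in the product form. C1-C2 is 1.38 Å in the reactant form, 1.42 Å at the saddle point and 1.50 Å in the product form. At the saddle point Rh6-C1 is 2.18 Å, in the product form 2.09 Å. Rh6-P4 is 2.37 Å in the reactant form, 2.33 Å at the saddle and 2.23 Å in the product form. Rh6-P5 goes from 2.26 Å in the reactant form to 2.30 Å at the saddle point and to 2.35 Å in the product form. C2-H6 is 1.18 Å in the product form, and the saddle-point length of C2-H6 is left out, as the method fixes it less well.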